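`CC/[C:9]([CH3:3])=[CH:2]/[CH:5]=[O:7]>>CC[C:9](=[CH2:3])/[CH:2]=[CH:5]\[OH:7]`

`O=[N+]([O-])c1ccc(/[C:9]([CH3:3])=[CH:2]/[CH:5]=[O:7])cc1>>O=[N+]([O-])c1ccc([C:9](=[CH2:3])/[CH:2]=[CH:5]\[OH:7])cc1`

The two reactions shown share their class: either one, taken from left to right as drawn, is a [1,5] sigmatropic shift of hydrogen from a methyl group, cis to the carbonyl group, to the oxygen of an enone or enal, giving a dienol.

The same named atoms react in both: the chain C3, C9, C2, C5, O7, with H3 on C3. On the left-hand side of the ethyl member and of the 4-nitrophenyl member alike stands an enal. There C9 carries the methyl carbon C3, which holds H3, and is double-bonded to C2; C2 is joined to the aldehyde carbon C5, and C5 is double-bonded to O7. On the right-hand side of each stands a dienol, with the former H3 on O7 and a methylene end at C3. H3-O7 forms and H3-C3 breaks. C3-C9 rises to a double bond, and C2-C5 rises to a double bond. C9-C2 drops to a single bond, and C5-O7 drops to a single bond. The one group changed from member to member is the group on C9: ethyl in the ethyl member, 4-nitrophenyl in the 4-nitrophenyl member. On both sides it stands directly on C9, an atom whose bonds change. The ethyl group is attached through its methylene carbon, the 4-nitrophenyl group through the ring carbon opposite the nitro group. C3 and C2 lie next to that point of attachment, and C5, O7 and H3 lie further off.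

One definition serves both members: right-hand side less left-hand side, taken between the reactant and the product, each at its lowest located minimum; the reaction energies compared are electronic ones, from the single level B3LYP-D3(BJ)/def2-SVP; structures are not part of the comparison: reactants and products are the gas-phase ones in both media; lower means further towards the negative; at 1.0 kcal/mol or less apart, two reaction energies are too close to call.

In the gas phase the reaction energy of the ethyl member is 10.7 kcal/mol and that of the 4-nitrophenyl member 8.8 kcal/mol: a difference of 1.9 kcal/mol, and the 4-nitrophenyl member lies lower.

The ethyl member's reaction energy in a conductor-like polarizable continuum model of toluene amounts to 11.0 kcal/mol, the 4-nitrophenyl member's to 9.1 kcal/mol, so that the 4-nitrophenyl member lies 1.9 kcal/mol lower.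

Subtracting the ethyl member's reaction energy from the 4-nitrophenyl member's gives the energy of a formal exchange: the 4-nitrophenyl member's reaction forwards, the ethyl member's backwards.

Putting the conductor-like model of toluene in place of the gas phase shifts the ethyl member's reaction energy by +0.3 kcal/mol and the 4-nitrophenyl member's by +0.3 kcal/mol; the difference is -1.9 kcal/mol both times: unchanged to the tenth.

From 67 reactions of this class 75 pairs were formed and counted: signs aside, the median is 0.3 kcal/mol for a reaction energy's shift and 0.1 kcal/mol for a difference's change, and 0.3 kcal/mol bounds the change in eight pairs out of ten; a lower member can be named in the gas phase in 44 pairs: in the conductor-like model of toluene the same member is lower in 42, the other in none, and the call is too close in 2; that count includes this pair.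

For one more pair from the class, take the difference as it stands in the gas phase and use that value in the conductor-like model of toluene: eight pairs out of ten stay within 0.3 kcal/mol; in 42 of the 44 ranked pairs the lower member stays the same; the 0.1 kcal/mol of a difference compares with 0.3 kcal/mol for a reaction energy on its own: at least double; whether the continuum model is right in itself, these counts do not say.

In this pair the difference is the same to the tenth at both settings, within the rule's 0.3 kcal/mol; the 4-nitrophenyl member stays the lower member, in the gas phase and in the conductor-like model of toluene.

How often such an estimate holds was counted on some computed cases of the class; for further cases it may hold less often.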